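`C=[C:4]=[C:1](C)/[N:8]=[N:3]\O`

Two bonds have to be made in this step: C1-N3 forms and N8-C4 forms. No bond is broken outright. In the reactant `C=[C:4]=[C:1](C)/[N:8]=[N:3]\O` the atom C1 carries a methyl group, is doubly bonded to C4 and singly bonded to N8. C4 is the central carbon of the allene unit and holds a terminal methylene group on its other side. N8 is doubly bonded to N3, and N3 carries the hydroxyl group. The four labelled atoms thus make up a chain that runs from C4 through C1 and N8 to N3. In the product `C=[C:4]1[N:8]2[N:3](O)[C@@:1]12C` both ends of this chain have found new partners within it. N3 is now attached to C1, which gives a three-membered ring of C1, N8 and N3. C4 is now attached to N8, which gives a second three-membered ring of C1, C4 and N8. The two small rings share the bond between C1 and N8. As drawn, C1-C4 drops to a single bond, and N3-N8 drops to a single bond as well. The double bond from C4 to the methylene group stays in place and ends up outside the ring. At the saddle point the reacting atoms form a ring of four atoms.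

The saddle point and the minima on both sides were optimised at B3LYP-D3(BJ)/def2-SVP; each other level enters as a single point on those geometries. How high is the climb from the open chain to the bicyclic product? How far does the number move when the functional and the basis set are changed? One convention comes before any energy: unless something else is named, an energy here is an electronic energy at B3LYP-D3(BJ)/def2-SVP in the gas phase, and a barrier is counted from the minimum at the reactant end of the path.

For the barrier the calculation gives the following: with the saddle point and the minima on both sides kept as optimised at B3LYP-D3(BJ)/def2-SVP, the barrier in electronic energy above the minimum at the reactant end of the path in the gas phase comes to 79.4 kcal/mol at B3LYP/def2-SVP, 76.6 kcal/mol at M06-2X/def2-TZVP, 76.5 kcal/mol at ωB97M-V/def2-TZVP and 79.5 kcal/mol at B3LYP-D3(BJ)/def2-SVP.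

The reaction energies are a separate matter. The calculation gives a reaction energy of 35.5 kcal/mol in electronic energy between the minima at the two ends of the path at B3LYP-D3(BJ)/def2-SVP in the gas phase. The same functional stripped of its dispersion term gives a reaction energy of 35.1 kcal/mol in electronic energy between the minima at the two ends of the path at B3LYP/def2-SVP//B3LYP-D3(BJ)/def2-SVP in the gas phase. Next comes a reaction energy of 27.9 kcal/mol in electronic energy between the minima at the two ends of the path at M06-2X/def2-TZVP//B3LYP-D3(BJ)/def2-SVP in the gas phase. The remaining level gives a reaction energy of 29.8 kcal/mol in electronic energy between the minima at the two ends of the path at ωB97M-V/def2-TZVP//B3LYP-D3(BJ)/def2-SVP in the gas phase.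

Now the shifts of the barrier against the level of the geometry, in the same order of levels. As for the dispersion term, at B3LYP-D3(BJ)/def2-SVP, in electronic energy, the D3(BJ) dispersion term moves the barrier, counted from the minimum at the reactant end of the path, by 0.1 kcal/mol, which counts as about the same. Going from B3LYP-D3(BJ)/def2-SVP to M06-2X/def2-TZVP//B3LYP-D3(BJ)/def2-SVP, in electronic energy in the gas phase, lowers the barrier, counted from the minimum at the reactant end of the path, by 2.9 kcal/mol. Going from B3LYP-D3(BJ)/def2-SVP to ωB97M-V/def2-TZVP//B3LYP-D3(BJ)/def2-SVP, in electronic energy in the gas phase, lowers the barrier, counted from the minimum at the reactant end of the path, by 3.0 kcal/mol.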